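Bonds to settle in `O=[S@:7](c1c(F)c(F)c(F)c(F)c1F)[O:5][CH2:8][CH:3]=[CH2:4]>>O=[S@@:7](c1c(F)c(F)c(F)c(F)c1F)([CH2:4][CH:3]=[CH2:8])=[O:5]`: C4-S7 is new on the product side, and C8-O5 is gone.

As drawn, from left to right, this step is a [2,3] rearrangement of an allyl sulfinate to an allyl sulfone.

Reactant first, `[CH2:4]=[CH:3][CH2:8][O:5][S@:7](=O)c1c(F)c(F)c(F)c(F)c1F`. S7 carries three groups: a doubly bonded oxygen, a pentafluorophenyl ring attached through a ring carbon, and the singly bonded oxygen O5. O5 links S7 to the allyl group. In that group, C8 is the methylene carbon on O5, C3 is the carbon with one hydrogen, and C4 is the terminal methylene carbon of the C4-C3 double bond. The five fluorines of the ring sit one to a carbon, on every ring carbon apart from the one on S7.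

Now the product, `[CH2:8]=[CH:3][CH2:4][S:7](=O)(=[O:5])c1c(F)c(F)c(F)c(F)c1F`. Here S7 bears two doubly bonded oxygens, the pentafluorophenyl ring and C4. The allyl group hangs from sulfur by C4, a methylene carbon, and C8 is now the terminal methylene carbon of the double bond. O5 has no carbon partner on this side, and O5-S7 rises to a double bond. C4-C3 drops to a single bond, and C3-C8 rises to a double bond. S7 has two bonds to carbon in the product, against one in the reactant.

At the transition state, S7, O5, C8, C3 and C4 form a ring of five atoms. Reactant and product are neutral isomers: one molecule on each side, with no formal charge drawn on either.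

Each reaction energy is taken between the reactant and the product, each at its lowest located minimum; all energies are electronic energies in the gas phase; both levels are run on one set of geometries, from B3LYP-D3(BJ)/def2-SVP.

This step's reaction energy reads 5.6 kcal/mol at B3LYP-D3(BJ)/def2-SVP and -8.8 kcal/mol at ωB97M-V/def2-TZVP; that is a shift of -14.4 kcal/mol; the reaction energy's sign turns between the two levels.

Among the 97 steps counted for this class, the shift has its median at -14.6 kcal/mol; -15.5 kcal/mol to -13.5 kcal/mol holds eight of ten; among those counted, this step lies inside that span.

Given a further step of the class, its reaction energy at B3LYP-D3(BJ)/def2-SVP less 14.6 kcal/mol stands for the one at ωB97M-V/def2-TZVP; 1.1 kcal/mol is the margin (how far that span reaches from its median); it is the shift's spread that the margin measures: how near either level comes to the true value is another matter.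

Worked on this step, 5.6 kcal/mol less 14.6 kcal/mol makes -9.0 kcal/mol; at ωB97M-V/def2-TZVP the calculation gives -8.8 kcal/mol; the two values lie 0.2 kcal/mol apart, inside the margin.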